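`CCC[CH2:5][OH:3].Clc1cccc([N:6]=[CH2:8])c1`

C5 carries a propyl chain, two hydrogens, one of them H5, and the oxygen O3, which holds H3. N6 stands on a benzene ring with a chlorine meta to it, and a double bond joins N6 to the methylene carbon C8. As drawn, the reaction is `CCC[CH2:5][OH:3].Clc1cccc([N:6]=[CH2:8])c1>>CCC[CH:5]=[O:3].Clc1cccc([NH:6][CH3:8])c1`.

The step drawn here, read from left to right, is an uncatalysed transfer of two hydrogens from an alcohol to an imine.

Two bonds form, H5-C8 and H3-N6, and two break, H5-C5 and O3-H3. C5-O3 rises to a double bond and C8-N6 drops to a single bond. H5 moves from C5 to C8, and H3 moves from O3 to N6.

What should happen along the way? The forecaster reasoned that H3 would go as a proton from the acidic O3 to the basic N6. It reasoned that this pairing would be easy and that O3-H3 would begin to change before H3-N6. The forecaster expected H5 to cross from C5 to C8 as a hydride only then. That sequence should give a proton-transfer stage and a hydride-transfer stage under a single barrier. The forecaster judged that the hydride transfer would be the costly part and that the proton would be largely moved before it. It concluded that the transition state would sit roughly midway overall. The forecaster reasoned that a hydride transfer between neutral partners with no catalyst would be expensive, and it expected the barrier to show that cost.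

In what follows, the level is B3LYP-D3(BJ)/def2-SVP in the gas phase, the energies are given in electronic energy and a barrier is counted from the complex of the two partners, unless something else is named. By bond order is meant the Wiberg bond order in the IAO basis. Around H5 and H3, at 5% of the stretch of the path in which the bonds change, the electronic energy at B3LYP-D3(BJ)/def2-SVP in the gas phase is 10.9 kcal/mol above the complex of the two partners, with H5-C8 at 1.87 Å (bond order 0.07), H3-N6 at 1.67 Å (0.14), H5-C5 at 1.11 Å (0.88), O3-H3 at 0.99 Å (0.74).

Where along the path does the transition state lie? The transition state comes at 52% of the stretch of the path in which the bonds change. The blind forecast that the transition state would be central holds: the four forming and breaking bonds have made 47% of their change in bond order at the transition state, on average: by that measure (under 40% early, over 60% late) it is central; where it lies on the way, in per cent of the stretch, is another measure.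

How high does the path climb to that point? The calculation finds a barrier that comes to 32.7 kcal/mol in electronic energy above the complex of the two partners at ωB97M-V/def2-TZVP//B3LYP-D3(BJ)/def2-SVP in the gas phase. Next to it stands a barrier that comes to 26.2 kcal/mol in electronic energy above the complex of the two partners at B3LYP-D3(BJ)/def2-SVP in the gas phase. The blind forecast of 37.0 kcal/mol for the barrier in electronic energy above the complex of the two partners at B3LYP-D3(BJ)/def2-SVP in the gas phase lies 10.8 kcal/mol over the calculated value.

In how many stages does the path run? The blind forecast that the path would run in two stages does not hold: the path has a single stage. Concerning the sequence of events at H3, the forecast that O3-H3 would change before H3-N6 along the path stays open: the calculation does not settle it. O3-H3 reaches half of its change at 50% of the stretch of the path in which the bonds change, and H3-N6 reaches half of its change at 50% of that stretch. At H5, H5-C5 reaches half of its change at 57% of that stretch, and H5-C8 reaches half of its change at 58% of that stretch.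

Turning to H5-C8 and H3-N6, at 97% of the stretch of the path in which the bonds change, the electronic energy at B3LYP-D3(BJ)/def2-SVP in the gas phase is 2.0 kcal/mol above the complex of the two partners, with H5-C8 at 1.11 Å (bond order 0.88), H3-N6 at 1.02 Å (0.82), H5-C5 at 1.84 Å (0.07), O3-H3 at 1.69 Å (0.07). The point at 97% of that stretch is not the path's end: its energy stands 16.0 kcal/mol above the minimum at the product end of the path. The calculation gives a -14.0 kcal/mol reaction energy in electronic energy between the minima at the two ends of the path at B3LYP-D3(BJ)/def2-SVP in the gas phase.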